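You asked: in this step, which bonds change, and between which atoms?

Start with the groups on and next to the reacting atoms, in the reaction as drawn: `C[Si](C)(C)O[CH2:5][CH2:8][S@@:7](C)=[O:1]>>C[S:7][OH:1].C[Si](C)(C)O[CH:5]=[CH2:8]`. The step drawn here, read from left to right, is a sulfoxide syn elimination.

Take the reactant first, `C[Si](C)(C)O[CH2:5][CH2:8][S@@:7](C)=[O:1]`. Its backbone is a chain of two carbons, C8 and C5, with a different group on each end. C8 is a methylene carbon, and it carries the sulfur S7. That sulfur bears a methyl group and the oxygen O1, drawn with a double bond. C5 is also a methylene carbon. One of its two hydrogens is named H5, and it also carries an oxygen that links it to a trimethylsilyl group, a silicon with three methyl groups on it.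

Now look at how the reacting atoms are spaced. O1 sits on S7, S7 sits on C8, C8 is joined to C5, and H5 sits on C5. The oxygen on sulfur and the hydrogen H5 therefore stand at the two ends of one short run of atoms. The silicon, its methyl groups, the methyl group on S7 and the oxygen on C5 appear in none of the bonds that change.

Five changes make up the step. H5-C5 breaks and H5-O1 forms, which hands H5 from carbon to oxygen. C8-S7 breaks, and the sulfur leaves the chain. C5-C8 rises to a double bond, and S7-O1 drops to a single bond. One molecule thus gives two: `C[S:7][OH:1]`, where S7 now bears the methyl group and O1, and O1 bears the former H5; and `C[Si](C)(C)O[CH:5]=[CH2:8]`, a vinyl ether that keeps its trimethylsilyl group.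

Gas phase, electronic energies, barriers from the reactant at its lowest located minimum; the geometries come from B3LYP-D3(BJ)/def2-SVP. Between B3LYP-D3(BJ)/def2-SVP and ωB97M-V/def2-TZVP this step's barrier moves by +12.8 kcal/mol: from 27.3 kcal/mol to 40.1 kcal/mol. Among the 48 steps of its class computed alike the median move is +12.1 kcal/mol; between +10.3 kcal/mol and +13.9 kcal/mol lie eight of ten: this step lies inside that span. In eight of ten or more of these steps the class's median, added to the barrier at B3LYP-D3(BJ)/def2-SVP, gave the barrier at ωB97M-V/def2-TZVP to within 1.8 kcal/mol: on a next step of the class computed alike allow for that much. This step's own sum, 39.4 kcal/mol, misses its barrier at ωB97M-V/def2-TZVP by 0.7 kcal/mol: within the allowance; without the median added the miss is 12.8 kcal/mol; this step is itself among the 48 steps counted.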